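`FC(F)(F)[C:9]1=[C:8](C(F)(F)F)[C@@:1]2(C3CC3)O[C@@H:2]1[CH:4]=[CH:5]2`

Start with C1-C8 and C2-C9, the two bonds that have to break, and find them in the reaction as drawn: `FC(F)(F)[C:9]1=[C:8](C(F)(F)F)[C@@:1]2(C3CC3)O[C@@H:2]1[CH:4]=[CH:5]2>>FC(F)(F)[C:9]#[C:8]C(F)(F)F.C1CC1[c:1]1o[cH:2][cH:4][cH:5]1`.

As drawn, from left to right, this step is a retro-Diels-Alder loss of an alkyne from a 7-oxanorbornadiene to a furan.

What do you have on the left? One bicyclic molecule, `FC(F)(F)[C:9]1=[C:8](C(F)(F)F)[C@:1]2(C3CC3)[CH:5]=[CH:4][C@H:2]1O2`. Its six-membered carbon ring runs C1, C8, C9, C2, C4, C5, and an oxygen atom bridges C1 and C2, the two bridgehead carbons. That ring holds two double bonds, C9-C8 and C5-C4.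

What sits on the reacting atoms? C1 carries a cyclopropyl group and C2 a hydrogen, while C8 and C9 carry one trifluoromethyl group each.

And on the right? You now have two separate molecules. One is the alkyne, `FC(F)(F)[C:9]#[C:8]C(F)(F)F`, with C8 and C9 at the centre of its chain. The other is a cyclopropylfuran, `[cH:4]1[cH:2]o[c:1](C2CC2)[cH:5]1`, whose five-membered ring is made up of the oxygen, C1, C5, C4 and C2.

Which bonds are new on the product side? You will find no pair of atoms bonded there that was unbonded on the left. What you do find are changes of bond type. C9-C8 rises to a triple bond. C1-C5 rises to a double bond, and C4-C2 rises to a double bond. C5-C4 drops to a single bond.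

Any formal charges? You will find none on either side.

The level is B3LYP-D3(BJ)/def2-SVP in the gas phase, for geometries and harmonic frequencies too; throughout this class one molecule becomes two; each reaction energy is the difference between the separate, relaxed molecules of the two sides: what the product side has, less what the reactant side has; free energies are for ideal gases at 298.15 K, each species at 1 atm.

This step has an electronic reaction energy of 24.7 kcal/mol; in free energy it stands at 7.5 kcal/mol: a correction of -17.2 kcal/mol.

The entropy term alone comes to -15.4 kcal/mol: two molecules move and turn freely where one did, and what was vibration is now free motion; the remaining -1.8 kcal/mol of the correction comes from zero-point energy and thermal enthalpy.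

Across all classes, over 8,144 computed steps in which one molecule becomes two (none larger than 24 non-hydrogen atoms), the middle one of the corrections is -15.1 kcal/mol; four in five stay between -17.1 kcal/mol and -13.3 kcal/mol; a step of an unknown class can go by this: take 15.1 kcal/mol off its electronic reaction energy, give or take 2.0 kcal/mol. The margin is too narrow for some kinds of splitting, though, which take off about 18 kcal/mol.

Among 242 counted steps of this class the median correction is -15.6 kcal/mol; -17.3 kcal/mol to -14.8 kcal/mol holds four in five; this step's own correction lies inside that range.

For a further step of the class: take 15.6 kcal/mol off its electronic reaction energy to obtain the one in free energy; margin 1.7 kcal/mol, as far as that range reaches from the median; neither margin says how accurate a reaction energy is at this level: each measures the spread of the correction.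

Here the rule by the count of molecules yields 9.6 kcal/mol and the calculation 7.5 kcal/mol: a gap of 2.1 kcal/mol, outside that rule's margin of 2.0 kcal/mol.

By the class's median, 24.7 kcal/mol less 15.6 kcal/mol, the estimate for this step is 9.1 kcal/mol: a gap of 1.6 kcal/mol to the computed 7.5 kcal/mol, inside the class's margin of 1.7 kcal/mol; on this step the class's rule is the closer of the two.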